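In `C[C:3](C)=[S+:6][O-:5].CC[C:1](C(=O)OC)=[CH2:2]>>CC[C@@:1]1(C(=O)OC)[C:3](C)(C)[S:6][O:5][CH2:2]1`, two methyl groups sit on C3 of the sulfine, and C3 carries no hydrogen. Its neighbour S6 is drawn with a formal positive charge and bears O5, drawn with a formal negative charge. In the alkene, C1 carries an ethyl group and a methyl ester group and likewise no hydrogen, while C2 is a bare methylene end. As drawn, from left to right, this step is a 1,3-dipolar cycloaddition of a sulfine (a thiocarbonyl oxide) to an alkene.

Three atoms of the sulfine take part, in the chain C3, S6, O5, along with the two atoms of the alkene double bond, C1 and C2. Each end of the chain meets one end of the double bond: C3 meets C1, the carbon with the ethyl and ester groups, and O5 meets the methylene carbon C2. Two bonds form, C3-C1 and O5-C2. C3-S6 drops to a single bond, and C1-C2 drops to a single bond. The formal charges on S6 and O5 are gone as drawn. The ester group, the ethyl group and the two methyl groups take no part in the bond changes as drawn. New in the product is a five-membered ring of three carbons, one sulfur and one oxygen, running through C1, C3, S6, O5 and C2. C1 now bears four carbon neighbours and is drawn with a defined configuration; C3 bears its two methyl groups, C1 and S6; C2 is a ring methylene on O5.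

Electronic energies in the gas phase, barriers from the separated molecules; both levels on geometries from B3LYP-D3(BJ)/def2-SVP. +10.9 kcal/mol: by so much this step's barrier moves from B3LYP-D3(BJ)/def2-SVP, 8.5 kcal/mol, to B3LYP-D3(BJ)/def2-TZVP, 19.4 kcal/mol. That move has a median of +9.3 kcal/mol in its class (423 steps computed alike) and runs from +7.8 kcal/mol to +11.0 kcal/mol in eight of ten: this step lies inside that span. The barrier at B3LYP-D3(BJ)/def2-SVP with the class's median added came within 1.7 kcal/mol of the barrier at B3LYP-D3(BJ)/def2-TZVP in eight of ten or more of these steps: allow for as much on a next step of the class. Tried on this step: 17.8 kcal/mol expected, 19.4 kcal/mol found at B3LYP-D3(BJ)/def2-TZVP: off by 1.6 kcal/mol, inside the allowance.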